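`CC(C)C[N+:7](=[CH2:2])[CH-:1]/[CH:4]=[CH:5]/C`

A: Start with the drawing. N7 carries an isobutyl group and stands between two carbons. Its double bond runs to C2, a methylene end, and the formal positive charge sits on N7. On its other side lies C1, which holds one hydrogen and the formal negative charge. C1 is joined to C4, and C4 is double-bonded to C5, which bears a methyl group.

B: Write out the step.

A: As drawn, it runs `CC(C)C[N+:7](=[CH2:2])[CH-:1]/[CH:4]=[CH:5]/C>>CC(C)C[N:7]1[CH2:2][C@H:5](C)[CH:4]=[CH:1]1`.

B: Then tell me how the two sides differ.

A: On the right, C2 and C5 are joined. C2-C5 is the one new bond, and it closes the ring. N7-C2 drops to a single bond, C4-C5 drops to a single bond, and C1-C4 rises to a double bond. Neither N7 nor C1 carries a formal charge on the right. The isobutyl group stays on N7, and the methyl group stays on C5, which also holds a hydrogen, C2 and C4 there.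

The product holds a five-membered ring with one nitrogen in it.

B: Give the step its name.

A: The step drawn here, read from left to right, is a 1,5-electrocyclisation of a C-vinyl azomethine ylide.

B: Fix the terms for the numbers now.

A: Agreed. Here the level is B3LYP-D3(BJ)/def2-SVP in the gas phase, energies are told in electronic energy and a barrier is measured from the minimum at the reactant end of the path, save where something else is named. The bond orders are of Wiberg's kind, in the IAO basis. Along the path the bonds change in one stage.

B: Take C2 and C5, the two ends of the new bond. How far apart are they low on the climb?

A: Once 2% of the stretch of the path in which the bonds change lies behind, the electronic energy at B3LYP-D3(BJ)/def2-SVP in the gas phase has come to 6.5 kcal/mol above the minimum at the reactant end of the path; C2-C5 measures 2.88 Å (bond order 0.21).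

B: Where does the transition state lie?

A: 42% of the stretch of the path in which the bonds change lies before the transition state.

B: Stay with C2-C5. What does that bond look like at the transition state?

A: Once 42% of the stretch of the path in which the bonds change lies behind, the electronic energy at B3LYP-D3(BJ)/def2-SVP in the gas phase has come to 11.3 kcal/mol above the minimum at the reactant end of the path; C2-C5 measures 2.46 Å (bond order 0.44).

B: How high is the barrier, then?

A: The climb comes out as an 11.3 kcal/mol barrier in electronic energy above the minimum at the reactant end of the path at B3LYP-D3(BJ)/def2-SVP in the gas phase. Beside it stands a 10.2 kcal/mol barrier in electronic energy above the minimum at the reactant end of the path at ωB97M-V/def2-TZVP//B3LYP-D3(BJ)/def2-SVP in the gas phase.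

B: How far has the forming bond come at the transition state, judged by its bond order?

A: Early or late is judged here by the bond order: the forming bond has come 33% of its way at the transition state (early under 40%, late over 60%), which makes it early; the place on the way, in per cent of the stretch, is a second measure.

B: And where along the stretch does C2-C5 reach the midpoint of its change?

A: C2-C5 reaches half of its change at 54% of the stretch of the path in which the bonds change.

B: What remains toward the product end?

A: The point at 42% of the stretch of the path in which the bonds change is not the path's end: its energy stands 46.8 kcal/mol above the minimum at the product end of the path. The step comes with a -35.5 kcal/mol reaction energy in electronic energy between the minima at the two ends of the path at B3LYP-D3(BJ)/def2-SVP in the gas phase.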